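In `O=C1CC[N+:8](=[CH2:6])[N-:2]1.c1csc([C:9]#[CH:5])c1>>O=C1CC[N:8]2[CH2:6][C:9](c3cccs3)=[CH:5][N:2]12` two bonds have to be made, C6-C9 and N2-C5, and none is drawn as breaking. As drawn, from left to right, this step is a 1,3-dipolar cycloaddition of an azomethine imine to an alkyne. The azomethine imine is `[CH2:6]=[N+:8]1CCC(=O)[N-:2]1`, a five-membered ring of two adjacent nitrogens, two methylene carbons and a carbonyl carbon. N8 carries the positive formal charge and an exocyclic double bond to C6, a methylene end with two hydrogens; its ring neighbour N2 carries the negative formal charge and is bonded to the carbonyl carbon. The alkyne is `[CH:5]#[C:9]c1cccs1`, with a terminal hydrogen on C5, while C9 bears the thiophene ring through the ring carbon next to sulfur. The new C6-C9 bond joins the methylene end to the substituted alkyne carbon, and the new N2-C5 bond joins the negatively charged nitrogen to the terminal carbon. The C6-N8 bond drops to a single bond, and the C9-C5 triple bond drops to a double bond. The product `O=C1CC[N:8]2[CH2:6][C:9](c3cccs3)=[CH:5][N:2]12` is neutral and bicyclic: a new five-membered ring of N2, N8, C6, C9 and C5 shares the nitrogen-nitrogen bond with the original ring. Barriers from the separated molecules, in electronic energy, in the gas phase, on geometries optimised at B3LYP-D3(BJ)/def2-SVP. 13.8 kcal/mol at B3LYP/def2-SVP, 5.6 kcal/mol at B3LYP-D3(BJ)/def2-SVP: this step's barrier moves by -8.2 kcal/mol between the two. Among the 392 steps of its class computed alike the median move is -8.6 kcal/mol; between -10.1 kcal/mol and -7.3 kcal/mol lie eight of ten: this step lies inside that span. The class's median added to the barrier at B3LYP/def2-SVP estimates the barrier at B3LYP-D3(BJ)/def2-SVP for a next step computed alike, 1.5 kcal/mol being the allowance: no fewer than eight of ten counted steps lay within the allowance. If nothing is added, this step's barrier at B3LYP/def2-SVP is 8.2 kcal/mol off the one at B3LYP-D3(BJ)/def2-SVP; with the median added the sum reads 5.2 kcal/mol and misses by 0.4 kcal/mol: within the allowance. This step is one of the 392 steps counted.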